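Question: which bonds does the step `C[C:4](C)=[S+:5][O-:8].O=C/[CH:3]=[CH:6]/c1ccco1>>C[C:4]1(C)[S:5][O:8][C@H:6](c2ccco2)[C@H:3]1C=O` change, and how far does the calculation on it carry to a further step of its class?

Two methyl groups sit on C4 in the left-hand molecule, and C4 is bonded to S5. In the other molecule a formyl group sits on C3, and a furan ring, joined through its carbon beside the ring oxygen, sits on C6. The step drawn here, read from left to right, is a 1,3-dipolar cycloaddition of a sulfine (a thiocarbonyl oxide) to an alkene.

The dipole is the chain of C4, S5 and O8: C4 is double-bonded to S5, S5 carries a formal positive charge, and O8, singly bonded to S5, carries a formal negative charge. The alkene has its C3-C6 double bond drawn trans, with one hydrogen on each of C3 and C6. The product side holds one neutral molecule, with no formal charges, built on a five-membered ring of C4, S5, O8, C6 and C3. Two bonds form: C4-C3 joins the two carbon ends, and O8-C6 closes the ring through oxygen. C4-S5 drops to a single bond, and C3-C6 drops to a single bond. C3 and C6 are drawn as stereocentres in the product.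

Electronic energies in the gas phase are used throughout; both levels are run on one set of geometries, from B3LYP-D3(BJ)/def2-SVP; by reaction energy is meant the difference between the separate, relaxed molecules of the two sides. This step's reaction energy reads -26.2 kcal/mol at B3LYP-D3(BJ)/def2-SVP and -22.3 kcal/mol at ωB97M-V/def2-TZVP: a shift of +3.9 kcal/mol. Among the 512 steps counted for this class, shifts run from +6.5 kcal/mol to +9.6 kcal/mol in eight cases of ten, with a median of +8.1 kcal/mol; among those counted, this step lies under that span. For a further step of this class, its reaction energy at B3LYP-D3(BJ)/def2-SVP plus 8.1 kcal/mol stands for the one at ωB97M-V/def2-TZVP, usually to within 1.6 kcal/mol, as far as that span reaches from the median; the margin tells how well the one level can stand in for the other in this class, not how accurate either is. Worked on this step, -26.2 kcal/mol plus 8.1 kcal/mol makes -18.1 kcal/mol; at ωB97M-V/def2-TZVP the calculation gives -22.3 kcal/mol, 4.2 kcal/mol away, outside the margin.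

How often such an estimate holds was counted on some computed cases of the class; for further cases it may hold less often.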